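`O=[N+]([O-])/[CH:4]=[CH:8]/[CH:1]=[CH2:6].N#C/[CH:2]=[CH:3]\C#N`

The forecaster reasoned that neither molecule would supply electrons to the other. To the forecaster the nitro group on C4 should drain the four-carbon partner, and the two cyano groups should leave the two-carbon partner just as hungry for electrons. The forecaster concluded that the barrier should therefore stand above that of a well-matched pair, yet would remain within reach of a single ring-closing step. For the geometry, the forecaster mistakenly argued that C6 should keep the greater nucleophilic character because it carries no substituent, though the nitro group in fact makes C6 the electrophilic end; on that premise C6-C2 was expected to be the tighter contact. On the same view, the forecaster thought that C4 would be deactivated by its nitro group, and that the contact of C4 with the cyano-bearing C3 should stay long. The forecaster judged that bonds partly made and a barrier of middling height should go with a central transition state.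

The drawn structures fix the framework. The whole change is `O=[N+]([O-])/[CH:4]=[CH:8]/[CH:1]=[CH2:6].N#C/[CH:2]=[CH:3]\C#N>>N#C[C@H:2]1[CH2:6][CH:1]=[CH:8][C@H:4]([N+](=O)[O-])[C@H:3]1C#N`, and partner A is `[CH2:6]=[CH:1]/[CH:8]=[CH:4]/[N+](=O)[O-]`, which bears C1, C4, C6 and C8, and partner B is `N#C/[CH:2]=[CH:3]\C#N`, which bears C2 and C3. C6-C2 forms and C4-C3 forms, so a six-membered carbocycle results. In the product C1-C8 rises to a double bond. C6-C1 drops to a single bond, C8-C4 drops to a single bond, and C2-C3 drops to a single bond. The nitro group stays on C4, and each of C2 and C3 keeps its cyano group. At the saddle point the reacting atoms form a ring of six atoms, in the exo arrangement.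

Geometry is the question to settle at the outset. In the optimised saddle point the methylene end of partner A meets partner B with C6-C2 at 2.22 Å at the transition state. The forecast of 2.15 Å for C6-C2 was 0.07 Å too short, which counts as a hit. At the nitro-bearing end the same structure has C4-C3 at 2.28 Å. For this second contact, the forecast of 2.45 Å for C4-C3 was 0.17 Å too long. Both distances end at the ordinary single-bond value, with C6-C2 at 1.54 Å at the product end of the path and C4-C3 at 1.54 Å.

The height of the saddle point needs a convention: unless something else is named, an energy here is an enthalpy at M06-2X/def2-TZVP on geometries from B3LYP-D3(BJ)/def2-SVP in the gas phase, and a barrier is counted from the separated molecules. A change of functional on the fixed geometry gives a spread, for example a barrier in enthalpy above the separated molecules at B3LYP-D3(BJ)/def2-SVP in the gas phase that comes to 15.9 kcal/mol. Another method yields a barrier in enthalpy above the separated molecules at ωB97X-D/def2-TZVP//B3LYP-D3(BJ)/def2-SVP in the gas phase that comes to 23.8 kcal/mol. The reference value of this text is a barrier in enthalpy above the separated molecules at M06-2X/def2-TZVP//B3LYP-D3(BJ)/def2-SVP in the gas phase that comes to 21.3 kcal/mol. On the height, the blind forecast of 22.0 kcal/mol for the barrier in enthalpy above the separated molecules at M06-2X/def2-TZVP//B3LYP-D3(BJ)/def2-SVP in the gas phase was 0.7 kcal/mol too high, which counts as a hit.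

What remains is the position of the saddle point along the path, which is read from bond orders; by bond order is meant the Wiberg bond order in the IAO basis, by charge the IAO charge, at B3LYP-D3(BJ)/def2-SVP. The two new contacts appear as C6-C2 with a bond order of 0.37 at the transition state and C4-C3 with a bond order of 0.33. Within partner A the calculation finds C6-C1 with a bond order of 1.47, C8-C4 with a bond order of 1.45 and C1-C8 with a bond order of 1.40. Expressed as progress, on average the two forming bonds stand at 36% of their change in bond order. The blind forecast that the transition state would be central does not hold: this is an early transition state.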